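`N#Cc1ccc([CH:1]=[CH2:6])cc1.FC(F)(F)[C:7](=[O:5])[O:10][OH:8]>>N#Cc1ccc([C@H:1]2[CH2:6][O:8]2)cc1.FC(F)(F)[C:7]([OH:5])=[O:10]`

`Clc1cccc([CH:1]=[CH2:6])c1.FC(F)(F)[C:7](=[O:5])[O:10][OH:8]>>Clc1cccc([C@H:1]2[CH2:6][O:8]2)c1.FC(F)(F)[C:7]([OH:5])=[O:10]`

As drawn, from left to right, either reaction is an epoxidation of an alkene by a peracid (the Prilezhaev reaction).

The single change between the two structures is the aryl group on C1: the 4-cyanophenyl member carries a 4-cyanophenyl ring there, the 3-chlorophenyl member a 3-chlorophenyl ring. In the 4-cyanophenyl member the cyano group stands on the ring carbon opposite the one bonded to C1. In the 3-chlorophenyl member the chlorine stands on a ring carbon separated by one ring atom from the one bonded to C1. C1 is an atom that gains a bond; the ring stands directly on it, and the cyano group and the chlorine stand further off, on the ring.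

Each alkene is a substituted styrene, in which C1 is doubly bonded to the methylene end C6. The partner in both reactions is trifluoroperacetic acid: C7 bears the trifluoromethyl group and is doubly bonded to O5 and singly to O10, and O10 is joined to O8, which carries H8. In both reactions C6-O8 and C1-O8 form, and O8-O10 breaks. O8-H8 breaks and H8-O5 forms. C6-C1 drops to a single bond, O10-C7 rises to a double bond, and C7-O5 drops to a single bond. The products are an epoxide, with C1, C6 and O8 as its ring atoms and the aryl group of its member on C1, and trifluoroacetic acid, in which O5 holds the former H8 and O10 is the carbonyl oxygen.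

Either member's barrier starts from the separated molecules; both levels are asked on one set of geometries, optimised at B3LYP-D3(BJ)/def2-SVP; gaps of 1.0 kcal/mol or less are left uncalled; every barrier below is an electronic energy in the gas phase.

At M06-2X/def2-TZVP the barrier is 22.9 kcal/mol for the 4-cyanophenyl member and 21.6 kcal/mol for the 3-chlorophenyl member; between the two lies a gap of 1.3 kcal/mol, the 3-chlorophenyl member being the lower.

The 4-cyanophenyl member's barrier stands at 19.5 kcal/mol and the 3-chlorophenyl member's at 18.2 kcal/mol at ωB97M-V/def2-TZVP; between the two lies a gap of 1.3 kcal/mol, the 3-chlorophenyl member being the lower.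

From M06-2X/def2-TZVP to ωB97M-V/def2-TZVP the 4-cyanophenyl member's barrier moves by -3.4 kcal/mol and the 3-chlorophenyl member's by -3.4 kcal/mol: taken as the 3-chlorophenyl member's barrier less the 4-cyanophenyl member's, the gap is -1.3 kcal/mol before the change and after, no move to the tenth.

Among 570 counted pairs that 412 reactions of the class form, a single barrier moves by a median of 4.1 kcal/mol, the gap of a pair by a median of 0.2 kcal/mol, signs left aside; eight of ten gaps keep within 0.5 kcal/mol; where the gap is called at M06-2X/def2-TZVP, in 443 pairs, the order holds at ωB97M-V/def2-TZVP in 422, turns in none and is too close to call in 21; the count holds this pair too.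

For a further pair of this class, the estimate of the gap at ωB97M-V/def2-TZVP is the gap at M06-2X/def2-TZVP, to within 0.5 kcal/mol in eight cases of ten; against a gap's 0.2 kcal/mol, a barrier's own median move is 4.1 kcal/mol: twice as much or more; how true either level is lies outside these numbers.

This pair's gap moves by 0.0 kcal/mol, within the 0.5 kcal/mol that eight of ten keep; and the order stands: the lower barrier is the 3-chlorophenyl member's at M06-2X/def2-TZVP and at ωB97M-V/def2-TZVP.

How often such an estimate holds was counted on some computed cases of the class; for further cases it may hold less often.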